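On seeing `C(C(C)C)C(C1=C(OC)C(C)(C)[C@H](C1=O)[OH:4])=O.c1[n+:5](ccc(c1)N(C)C)[C:1](=O)C.[O-:8]C(=O)C>>C1(C(=O)CC(C)C)C(=O)[C@@H](C(C)(C)C=1OC)[O:4][C:1](C)=O.CC([OH:8])=O.N(c1cc[n:5]cc1)(C)C`, the forecaster pictured an attack of O4 on the activated acetyl carbon C1. The forecaster pictured the acetate taking H4 and the neutral pyridine leaving C1. The change drawn is an acyl transfer from an acyl pyridinium ion to an alcohol, with a carboxylate taking the proton. The forecaster had the drawings, the bonds that change, the method and what was asked, and no number.

The substrate is built on a five-membered ring. The hydroxyl oxygen O4 stands on the ring carbon between the ring ketone carbon and the carbon with two methyl groups. In the acetyl dimethylaminopyridinium, C1 is bonded to the positively charged ring nitrogen N5. In the products, O4 bears the acetyl group, O8 bears the former H4 and N5 is the ring nitrogen of a neutral pyridine. O4-C1 and H4-O8 form; C1-N5 and O4-H4 break.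

In the gas phase, the forecaster expected the acetate to sit tightly against the cation near the hydroxyl group. It reasoned that this ion pairing would stabilize the reactants. The barrier should therefore be appreciable even in a strongly downhill step. Against that, the forecaster judged the acetyl carbon highly electrophilic. The forecaster judged the departing pyridine an excellent nucleofuge, though its dimethylamino group should temper the cation somewhat. The forecaster thought the adjacent ring ketone would somewhat acidify the hydroxyl group. The neighbouring gem-dimethyl carbon was thought to hinder the approach to C1. The forecaster judged that these effects would combine into one figure for the barrier.

For the geometry, the forecaster thought the acyl nitrogen bond in the cation long for such a link. It reasoned that C1-N5 would stretch as C1 rehybridized and the pyridine began to leave. The forming O4-C1 bond should be partly made. The forecaster reasoned that the transition state would sit near the tetrahedral region, with two partial bonds of similar length.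

The origin of both energies and geometries is OrbMol v2, which is a neural network potential. The potential imitates ωB97M-V with def2-TZVPD. The electronic energies were corrected by a small network trained on similar steps at the potential's target DFT level. Gas-phase electronic energy is meant, counted from the starting minimum; at the reactant end the molecules form a single complex. Overall, the drawn step carries a -16.0 kcal/mol reaction energy from start to end of the path, where the products lie together as one complex. For the climb to the saddle point, the calculation returns a 9.0 kcal/mol barrier. The blind forecast of 12.0 kcal/mol for the barrier lies 3.0 kcal/mol over the calculated value. The start is one located arrangement of the partners, in one conformer, which need not be the lowest.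

The bond orders are of Wiberg's kind, taken from GFN2-xTB. Around H4, the reactant has an O4-H4 length of 1.00 Å at the reactant end of the path. The transition state shows an O4-H4 separation of 1.32 Å at the saddle point and an O4-H4 bond order of 0.29. On the acetate oxygen O8, the same structure has H4-O8 at 1.12 Å at the transition state and an H4-O8 bond order of 0.55. In the product, O8 carries the former H4 with an H4-O8 distance of 0.98 Å at the product end.

At the acetyl carbon, the new bond to O4 appears in the optimised saddle point with an O4-C1 distance of 1.99 Å in the transition state. The forecast of 1.75 Å for O4-C1 is 0.24 Å shorter than the calculated value. That structure also has an O4-C1 bond order of 0.30, and the ester product has O4-C1 of length 1.37 Å at the path's product end. The bond to the pyridine nitrogen appears in the reactant with C1-N5 of length 1.47 Å in the path's first minimum. The transition state has a C1-N5 bond order of 0.83 at the transition state and a C1-N5 distance of 1.52 Å at the saddle. The forecast of 1.70 Å for C1-N5 is 0.18 Å longer than the calculated value. The electronic energies hold no zero-point energy, and a hydrogen moves in this step. At the end of this path the pyridine has left the carbon; a shallow tetrahedral adduct on the way is not ruled out at the reference level.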